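`Clc1ccccc1/[CH:6]=[CH:8]\[CH2:3][O:1][C:2]#[N:7]>>Clc1ccccc1[C@H:6]([N:7]=[C:2]=[O:1])[CH:8]=[CH2:3]`

`C1CCC(/[CH:6]=[CH:8]\[CH2:3][O:1][C:2]#[N:7])C1>>C1CCC([C@@H:6]([N:7]=[C:2]=[O:1])[CH:8]=[CH2:3])C1`

Read from left to right, both reactions drawn here are of one class: each is a [3,3]-sigmatropic rearrangement of an allylic cyanate or thiocyanate to an isocyanate or isothiocyanate.

The single change between the two structures is the group on C6. The 2-chlorophenyl member carries a benzene ring there, with chlorine on the ring carbon next to the point of attachment, and the cyclopentyl member carries a saturated ring of five carbons. All else in the two reactants is shared. Each is an allylic cyanate: O1 of the cyanate group, which runs through C2 to the terminal nitrogen N7, is attached to the methylene carbon C3, and C3 is joined to C8, which is double-bonded to C6. In both reactions the N7-C6 bond forms and the O1-C3 bond breaks. C8-C6 drops to a single bond, C3-C8 rises to a double bond, C2-O1 rises to a double bond, and N7-C2 goes from a triple to a double bond. The reacting atoms O1, C2, N7, C6, C8 and C3 form a ring of six atoms at the transition state. The changed group stands directly on C6, an atom that gains a bond. Each product is an isocyanate: N7, doubly bonded to C2, is attached to C6, which also bears the changed group, a hydrogen and a vinyl group made up of C8 and the terminal methylene C3.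

For either member a barrier is the height above the reactant at its lowest located minimum; electronic energy and the level B3LYP-D3(BJ)/def2-SVP apply to every barrier here; the energies in both media rest on the geometries optimised in the gas phase; a gap is called only where it is larger than 1.0 kcal/mol.

In the gas phase the barrier is 17.8 kcal/mol for the 2-chlorophenyl member and 15.0 kcal/mol for the cyclopentyl member: the cyclopentyl member has the lower barrier, by 2.8 kcal/mol.

The barriers in a conductor-like polarizable continuum model of toluene are 17.2 kcal/mol for the 2-chlorophenyl member and 13.9 kcal/mol for the cyclopentyl member; the cyclopentyl member's is the lower by 3.3 kcal/mol.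

The change from the gas phase to the conductor-like model of toluene moves the 2-chlorophenyl member's barrier by -0.6 kcal/mol and the cyclopentyl member's by -1.1 kcal/mol; the cyclopentyl member's barrier less the 2-chlorophenyl member's makes a gap of -2.8 kcal/mol before the change and of -3.3 kcal/mol after, a move of 0.5 kcal/mol.

Taking the counted pairs of the class together, 212 pairs of 155 reactions, a single barrier moves by a median of 0.6 kcal/mol, the gap of a pair by a median of 0.4 kcal/mol, signs left aside; eight of ten gaps stay within 1.0 kcal/mol; where the gap is called in the gas phase, in 144 pairs, the order holds in the conductor-like model of toluene in 140, turns in none and is too close to call in 4; this pair is among those counted.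

Should a further pair of this class come up, take the gap in the gas phase as the estimate of the gap in the conductor-like model of toluene, usually to within 1.0 kcal/mol; a barrier by itself moves by 0.6 kcal/mol in the median, more than a gap (0.4 kcal/mol) but less than twice as far; the 1.0 kcal/mol comes from the spread of the gaps' moves and says nothing of the error of the continuum model.

With 0.5 kcal/mol, the move of this pair's gap lies within the allowance of 1.0 kcal/mol; and the order stands: the lower barrier is the cyclopentyl member's in the gas phase and in the conductor-like model of toluene.

How often such an estimate holds was counted on some computed cases of the class; for further cases it may hold less often.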